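In `[CH:1]#[N+:7][S-:8].C[C:3](c1ncco1)=[O:5]>>C[C@@:3]1(c2ncco2)[CH:1]=[N:7][S:8][O:5]1`, the reacting carbon C1 bears one hydrogen and is triple-bonded to N7, while the reacting carbon C3 bears a methyl group and an oxazole ring, joined through the ring carbon that lies between the ring nitrogen and the ring oxygen. The step drawn here, read from left to right, is a 1,3-dipolar cycloaddition of a nitrile sulfide to a carbonyl group. This way round is one of two ways in which these two partners could add; calculation alone does not settle which way such partners take in an experiment. The nitrile sulfide is a three-atom chain of C1, N7 and S8, with a formal positive charge on N7 and a formal negative charge on S8. The other molecule is a ketone, whose carbonyl group joins C3 to O5 by a double bond. Two bonds form: C1-C3 links the two carbons, and S8-O5 links sulfur to oxygen. The triple bond C1-N7 becomes a double bond, and C3-O5 drops to a single bond. The product contains a five-membered ring of C3, C1, N7, S8 and O5 and carries no formal charges. C3 has four different substituents in the product and is a stereocentre, drawn with one defined configuration. Every structure stays as optimised in the gas phase; a solvent model changes the energy alone; barriers are heights above the separated molecules; all barriers rest on electronic energies from B3LYP-D3(BJ)/def2-SVP. For this step the calculation gives a barrier of 15.0 kcal/mol in the gas phase and of 17.1 kcal/mol in a conductor-like polarizable continuum model of toluene, a shift of +2.1 kcal/mol with the change of medium. With 52 steps of this class counted, a median shift of +1.9 kcal/mol is found, and a span of +1.2 kcal/mol to +2.7 kcal/mol for eight of ten; this step, itself not counted, lies within that span; the remark given above for this step is of the kind for which most steps were kept out of such counts. Should a further step of the class come up, add 1.9 kcal/mol to the value in the gas phase, and the result estimates that step's barrier in the conductor-like model of toluene, the margin being 0.8 kcal/mol (so far does the span reach from its median); the margin is on the shift alone, not on how true the continuum model is. With this step's own numbers the rule reads 15.0 kcal/mol plus 1.9 kcal/mol, or 16.9 kcal/mol, and the calculation in the conductor-like model of toluene has 17.1 kcal/mol, and that leaves 0.2 kcal/mol, inside the margin; had nothing been added, 2.1 kcal/mol would lie between the two.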